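Let us write the step on the board and take our time with it: `COC(=O)C[N+:7](=[CH2:8])[O-:1].C1C[CH:6]=[CH:4]1>>COC(=O)C[N:7]1[CH2:8][C@@H:4]2CC[C@@H:6]2[O:1]1`. The forecaster's first thought goes to the four-membered ring, which should make this alkene more reactive than an ordinary disubstituted one as C4 and C6 turn toward tetrahedral carbon.

The step drawn here, read from left to right, is a 1,3-dipolar cycloaddition of a nitrone to an alkene. Partner A is `[CH2:8]=[N+:7]([O-:1])CC(=O)OC`, which bears O1, N7 and C8, and partner B is `[CH:6]1=[CH:4]CC1`, which bears C4 and C6.

Let us read the drawing before anything else. N7 carries a formal positive charge and O1 a formal negative one. C8 is a methylene end on N7, and N7 also holds a methylene group that leads on to the ester group. C4 and C6 are the two carbons of the double bond, and the two remaining ring carbons stay out of the reaction as drawn. Two bonds form, C8-C4 and O1-C6, and a five-membered ring closes onto the four-membered ring. C8-N7 drops to a single bond, and so does C4-C6.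

Now back to the forecaster's line of thought. The forecaster reasoned that the four-membered ring should bring the barrier down relative to a simple cyclic alkene. The forecaster judged that the step would be strongly exothermic, and that the transition state should sit early with both forming bonds still long. The forecaster pictured the two orbital pairings working in nearly equal measure, which should keep the two forming bonds close to each other. It reasoned that the carbon-carbon bond between the softer ends should be a little more advanced than the carbon-oxygen bond, so C8-C4 should be slightly shorter than O1-C6.

That is the reasoning on the board, and we turn to the calculation. The path has a single stage. So we have one saddle point to look at, and we begin with the carbon-carbon contact. The optimised structure has C8-C4 measuring 2.19 Å at the transition state. The forecast of 2.20 Å for C8-C4 was 0.01 Å too long, which counts as a hit.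

The carbon-oxygen contact comes next on the board, with O1-C6 measuring 2.18 Å. The forecast of 2.30 Å for O1-C6 was 0.12 Å too long, which counts as a hit. For scale, the closed ring has C8-C4 measuring 1.53 Å at the product end of the path and O1-C6 measuring 1.42 Å.

How far have the bonds come at the saddle point? We need a convention for that question. The bond orders are of Wiberg's kind, in the IAO basis and the charges are IAO charges, at B3LYP-D3(BJ)/def2-SVP. The new bonds stand at a bond order of 0.38 for C8-C4 at the transition state and a bond order of 0.31 for O1-C6. The bonds already present in the two molecules show a bond order of 1.38 for C8-N7, a bond order of 1.51 for C4-C6 and a bond order of 1.22 for N7-O1. Put on a scale from one end of the path to the other, C8-C4 stands at 37% of its change in bond order, and O1-C6 stands at 32% of its change in bond order. On average the two forming bonds stand at 35% of their change in bond order. The blind forecast that the transition state would be early holds: the saddle point is early.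

What about the charges on the four reacting atoms? We set each atom beside itself. On the carbon end of partner A we write a charge of -0.25 e on C8 at the reactant end of the path and a charge of -0.18 e on C8 at the transition state. Its oxygen end has a charge of -0.51 e on O1 at the reactant end of the path and a charge of -0.45 e on O1 at the transition state. Across the double bond we note a charge of -0.15 e on C4 at the reactant end of the path and a charge of -0.18 e on C4 at the transition state, and then a charge of -0.13 e on C6 at the reactant end of the path and a charge of -0.08 e on C6 at the transition state. For the two molecules as wholes the board gets a net charge of -0.01 e on partner A at the transition state and a net charge of 0.01 e on partner B at the transition state.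

That brings us to energies, and we fix the convention for them now: unless something else is named, barriers are counted from the separated molecules and given in electronic energy with zero-point energy, in the gas phase, at ωB97M-V/def2-TZVP//B3LYP-D3(BJ)/def2-SVP. What does it cost to bring each molecule into its saddle-point shape? The calculation asks 12.5 kcal/mol of electronic energy to distort partner A into its transition-state shape at B3LYP-D3(BJ)/def2-SVP in the gas phase, and then 8.1 kcal/mol of electronic energy to distort partner B into its transition-state shape at B3LYP-D3(BJ)/def2-SVP in the gas phase. Against those two costs stands an electronic interaction energy of -13.3 kcal/mol between the two distorted partners at the transition state at B3LYP-D3(BJ)/def2-SVP in the gas phase. The 12.5 kcal/mol of electronic energy to distort partner A, the 8.1 kcal/mol of electronic energy to distort partner B and the electronic interaction energy of -13.3 kcal/mol between them add up to the barrier of 7.3 kcal/mol in electronic energy above the separated molecules at B3LYP-D3(BJ)/def2-SVP in the gas phase.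

One height remains on the board, the one we started out to estimate. The climb itself is a 14.3 kcal/mol barrier above the separated molecules, in electronic energy with zero-point energy at ωB97M-V/def2-TZVP//B3LYP-D3(BJ)/def2-SVP in the gas phase. The blind forecast of 12.5 kcal/mol for the barrier in electronic energy with zero-point energy above the separated molecules at ωB97M-V/def2-TZVP//B3LYP-D3(BJ)/def2-SVP in the gas phase was 1.8 kcal/mol too low, which counts as a hit. The path computed for this step runs through the endo saddle point, though the exo one is lower in energy.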